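In `C/[C:1](=[N:4]/O)[CH2:7][C:9](=O)[OH:8]` the carbon C1 carries a methyl group, the oxime nitrogen N4 with its hydroxyl group, and the methylene carbon C7. C7 is joined to the carboxyl carbon C9, and C9 bears a carbonyl oxygen and the oxygen O8 with the hydrogen H8.

Which bonds must change to reach `[CH2:7]=[C:1](C)[NH:4]O` and `O=[C:9]=[O:8]`? The hydrogen changes its place: O8-H8 breaks and N4-H8 forms. Carbon dioxide leaves, so C7-C9 breaks. Along the remaining chain C9-O8 rises to a double bond, C7-C1 rises to a double bond, and C1-N4 drops to a single bond.

What shape does the saddle point take? C1, N4, H8, O8, C9 and C7 are the reacting atoms, and at the saddle point they form a ring of six atoms. The saddle point and the minima on both sides were optimised at B3LYP-D3(BJ)/def2-SVP in the gas phase; every other level named below is a single point on those geometries.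

How high is the barrier, and where does the product end lie? A word on the convention comes before the energies: unless something else is named, an energy here is an electronic energy at B3LYP-D3(BJ)/def2-SVP in the gas phase, and a barrier is counted from the minimum at the reactant end of the path. At the geometry's own level the calculation finds a barrier of 42.8 kcal/mol in electronic energy above the minimum at the reactant end of the path at B3LYP-D3(BJ)/def2-SVP in the gas phase. For the two ends of the path it yields a reaction energy of 4.8 kcal/mol in electronic energy between the minima at the two ends of the path at B3LYP-D3(BJ)/def2-SVP in the gas phase.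

What does the level with the same name but no dispersion term give? The single points lead to a barrier of 43.3 kcal/mol in electronic energy above the minimum at the reactant end of the path at B3LYP/def2-SVP//B3LYP-D3(BJ)/def2-SVP in the gas phase. As for the shift, set against B3LYP-D3(BJ)/def2-SVP, B3LYP/def2-SVP//B3LYP-D3(BJ)/def2-SVP moves the barrier, counted from the minimum at the reactant end of the path, by 0.5 kcal/mol, which counts as about the same, both in electronic energy in the gas phase. The two minima are separated by a reaction energy of 4.1 kcal/mol in electronic energy between the minima at the two ends of the path at B3LYP/def2-SVP//B3LYP-D3(BJ)/def2-SVP in the gas phase.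

What comes with the next level and its other basis set? Here the result is a barrier of 45.4 kcal/mol in electronic energy above the minimum at the reactant end of the path at M06-2X/def2-TZVP//B3LYP-D3(BJ)/def2-SVP in the gas phase. Set against B3LYP-D3(BJ)/def2-SVP, M06-2X/def2-TZVP//B3LYP-D3(BJ)/def2-SVP raises the barrier, counted from the minimum at the reactant end of the path, by 2.6 kcal/mol, both in electronic energy in the gas phase. Beside it stands a reaction energy of 2.8 kcal/mol in electronic energy between the minima at the two ends of the path at M06-2X/def2-TZVP//B3LYP-D3(BJ)/def2-SVP in the gas phase.

And the remaining level? Its single points yield a barrier of 46.0 kcal/mol in electronic energy above the minimum at the reactant end of the path at ωB97M-V/def2-TZVP//B3LYP-D3(BJ)/def2-SVP in the gas phase, and for the two ends a reaction energy of 3.8 kcal/mol in electronic energy between the minima at the two ends of the path at ωB97M-V/def2-TZVP//B3LYP-D3(BJ)/def2-SVP in the gas phase. Set against B3LYP-D3(BJ)/def2-SVP, ωB97M-V/def2-TZVP//B3LYP-D3(BJ)/def2-SVP raises the barrier, counted from the minimum at the reactant end of the path, by 3.2 kcal/mol, both in electronic energy in the gas phase.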